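`C/[C:7](=[CH:6]/[C:3](CC#N)=[O:8])[O:5][Si:2](C)(C)C`

Notes on a silyl shift. The trimethylsilyl group sits on O5, and O5 sits on C7, which also carries a methyl group. C7 is double-bonded to C6. C6 is joined to C3, which bears the cyanomethyl group and is double-bonded to the free oxygen O8. The step takes `C/[C:7](=[CH:6]/[C:3](=[O:8])CC#N)[O:5][Si:2](C)(C)C` to `C[C:7](=[O:5])/[CH:6]=[C:3](/CC#N)[O:8][Si:2](C)(C)C`. At silicon, O8-Si2 forms and O5-Si2 breaks. Along the chain, C3-C6 rises to a double bond, C7-O5 rises to a double bond, O8-C3 drops to a single bond and C6-C7 drops to a single bond.

How hard should this be? The forecaster pictured silicon five-coordinate and bridging O5 and O8 in a cyclic transition state. It reasoned that silicon would tolerate that geometry well and that the intramolecular arrangement would cost little. The barrier should then lie below those of ordinary shifts at carbon.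

And the two sides? The forecaster reasoned that they would differ mainly in which carbon keeps the carbonyl. It argued that the cyanomethyl group would destabilise a carbonyl at C3 by its inductive pull. That pull would be better tolerated at the enol ether carbon of the product, and the product should be marginally more stable. The forecaster concluded that the step would be close to thermoneutral but slightly downhill.

Now the calculation. For everything below, the level is ωB97M-V/def2-TZVP//B3LYP-D3(BJ)/def2-SVP in the gas phase and the energies are given in electronic energy, unless something else is named; a barrier is counted from the reactant at its lowest located minimum. The climb to the saddle point comes out as a barrier of 12.1 kcal/mol in electronic energy above the reactant at its lowest located minimum at ωB97M-V/def2-TZVP//B3LYP-D3(BJ)/def2-SVP in the gas phase. The blind forecast of 20.0 kcal/mol for the barrier in electronic energy above the reactant at its lowest located minimum at ωB97M-V/def2-TZVP//B3LYP-D3(BJ)/def2-SVP in the gas phase lies 7.9 kcal/mol over the calculated value. The step itself carries a reaction energy in electronic energy between the separate, relaxed molecules of the two sides at ωB97M-V/def2-TZVP//B3LYP-D3(BJ)/def2-SVP in the gas phase that comes to 1.7 kcal/mol. As for the energy balance, the blind forecast of -1.5 kcal/mol for the reaction energy in electronic energy between the separate, relaxed molecules of the two sides at ωB97M-V/def2-TZVP//B3LYP-D3(BJ)/def2-SVP in the gas phase lies 3.2 kcal/mol under the calculated value.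

Where does the count start? Up to here the barrier stands on the reactant's lowest minimum. The path begins at a minimum of its own, and from that start the calculation has a barrier of 10.7 kcal/mol in electronic energy above the minimum at the reactant end of the path at ωB97M-V/def2-TZVP//B3LYP-D3(BJ)/def2-SVP in the gas phase.

Next, the level of theory. Keeping the structures of the saddle point and of the minima on both sides as B3LYP-D3(BJ)/def2-SVP gave them, the barrier in electronic energy above the reactant at its lowest located minimum in the gas phase is 12.1 kcal/mol at B3LYP-D3(BJ)/def2-SVP, 14.4 kcal/mol at B3LYP-D3(BJ)/def2-TZVP, 14.6 kcal/mol at M06-2X/6-311+G(d,p), 14.3 kcal/mol at M06-2X/def2-TZVP and 12.1 kcal/mol at ωB97M-V/def2-TZVP. Kept to one functional, going from B3LYP-D3(BJ)/def2-SVP to B3LYP-D3(BJ)/def2-TZVP//B3LYP-D3(BJ)/def2-SVP, in electronic energy in the gas phase, raises the barrier, counted from the reactant at its lowest located minimum, by 2.3 kcal/mol. Changing the functional as well, going from B3LYP-D3(BJ)/def2-SVP to M06-2X/6-311+G(d,p)//B3LYP-D3(BJ)/def2-SVP, in electronic energy in the gas phase, raises the barrier, counted from the reactant at its lowest located minimum, by 2.5 kcal/mol. And for the last of these comparisons, going from B3LYP-D3(BJ)/def2-SVP to M06-2X/def2-TZVP//B3LYP-D3(BJ)/def2-SVP, in electronic energy in the gas phase, raises the barrier, counted from the reactant at its lowest located minimum, by 2.2 kcal/mol.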